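The non-hydrogen atoms of the bonds to be made and broken carry their labels in the reaction `C/[N:9]=[N:3]\[CH3:6]>>C/[N:9]=[NH+:3]\[CH2-:6]`. A hydrogen-nitrogen bond forms and a carbon-hydrogen bond breaks: this step and the other members of its class, steps that start from one molecule, taken from two public data sets and computed anew, share this pattern of bonds. The sorting looks at the changing bonds and at which of them share an atom, at nothing beyond in the molecule; the members hold up to 9 non-hydrogen atoms. The reactant is azomethane, a neutral molecule with a double bond between N3 and N9, drawn with its two methyl groups cis. N9 carries one methyl group and N3 carries the other, whose carbon is C6. N3 bears no hydrogen in the reactant, and C6 bears three, one of them H6. C6 and N3 are directly bonded, and H6 passes from this carbon to the neighbouring nitrogen within the one molecule: N3-H6 forms and C6-H6 breaks. At the saddle point N3, C6 and H6 form a three-membered ring, with N9 outside it. New in the product is the N3-H6 bond. N3 now bears the former H6, C6 and the double bond to N9, with a formal positive charge, and C6 is a methylene end with a formal negative charge. These two charges stand on adjacent atoms and cancel, and the product carries no net charge. Electronic energies in the gas phase, barriers from the minimum at the reactant end of the path; both levels on geometries from B3LYP-D3(BJ)/def2-SVP. 60.6 kcal/mol at M06-2X/def2-TZVP, 61.6 kcal/mol at ωB97M-V/def2-TZVP: this step's barrier moves by +1.0 kcal/mol between the two. Among the 223 steps of its class computed alike the median move is -1.2 kcal/mol; between -2.5 kcal/mol and 0.0 kcal/mol lie eight of ten: this step lies over the upper end of that span. The class moves by -1.2 kcal/mol in the median, by less than its allowance; on a single step the median may help or not; what carries over to a next step computed alike is the barrier at M06-2X/def2-TZVP plus the class's median, with an allowance of 1.3 kcal/mol, as an estimate of the barrier at ωB97M-V/def2-TZVP: eight of ten or more of the counted steps lay inside. This step's own barriers, 60.6 kcal/mol at M06-2X/def2-TZVP and 61.6 kcal/mol at ωB97M-V/def2-TZVP, differ by 1.0 kcal/mol; the class's median added gives a sum of 59.4 kcal/mol, 2.2 kcal/mol away: outside the allowance; here the barrier at M06-2X/def2-TZVP taken as it is lies nearer than the sum. This step is one of the 223 steps counted.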